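`CC[C:3]#[N+:2][CH-:9][C:1](C(F)(F)F)=[CH2:8]`

A: Start with the drawing. C3 carries an ethyl group and is triple-bonded to N2, which has the formal positive charge. N2 is joined to C9, which has the formal negative charge. C1 stands next to C9, carries the trifluoromethyl group, and is double-bonded to the methylene end, C8.

B: Write out the whole step.

A: Here it is, with the labels: `CC[C:3]#[N+:2][CH-:9][C:1](C(F)(F)F)=[CH2:8]>>CC[C:3]1=[N:2][CH:9]=[C:1](C(F)(F)F)[CH2:8]1`.

B: Which bonds differ between the two sides?

A: C3-C8 forms. C9-C1 rises to a double bond, and C1-C8 drops to a single bond. C3-N2 is triple on the left and double on the right. The product holds a five-membered ring.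

A: As drawn, from left to right, this step is a 1,5-electrocyclisation of a C-vinyl nitrile ylide.

B: How high is the barrier on the way to C3-C8, and from where is it counted? Does the number move with the level or the medium?

A: What follows is electronic energy at ωB97M-V/def2-TZVP on geometries from B3LYP-D3(BJ)/def2-SVP in the gas phase, with each barrier counted from the reactant at its lowest located minimum, wherever nothing else is named. For this ring closure the calculation finds a barrier that comes to 9.3 kcal/mol in electronic energy above the reactant at its lowest located minimum at ωB97M-V/def2-TZVP//B3LYP-D3(BJ)/def2-SVP in the gas phase.

B: And from the minimum at the reactant end of the path?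

A: The same saddle point carries a barrier that comes to 10.4 kcal/mol in electronic energy above the minimum at the reactant end of the path at ωB97M-V/def2-TZVP//B3LYP-D3(BJ)/def2-SVP in the gas phase.

B: Keep the geometries and change the level. What then?

A: Level after level on the same structures (the saddle point and the minima on both sides, from B3LYP-D3(BJ)/def2-SVP), the barrier in electronic energy above the reactant at its lowest located minimum in the gas phase reads 13.2 kcal/mol at B3LYP-D3(BJ)/def2-SVP, 12.0 kcal/mol at PBE0-D3(BJ)/def2-SVP, 10.3 kcal/mol at PBE0-D3(BJ)/def2-TZVP, 10.2 kcal/mol at ωB97X-D/6-311+G(d,p) and 9.3 kcal/mol at ωB97M-V/def2-TZVP.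

B: How large is each shift against the level of the geometries?

A: In electronic energy in the gas phase, the change from B3LYP-D3(BJ)/def2-SVP to PBE0-D3(BJ)/def2-SVP//B3LYP-D3(BJ)/def2-SVP lowers the barrier, counted from the reactant at its lowest located minimum, by 1.2 kcal/mol. Moving on to the next comparison, in electronic energy in the gas phase, the change from B3LYP-D3(BJ)/def2-SVP to PBE0-D3(BJ)/def2-TZVP//B3LYP-D3(BJ)/def2-SVP lowers the barrier, counted from the reactant at its lowest located minimum, by 2.9 kcal/mol. For the third comparison, in electronic energy in the gas phase, the change from B3LYP-D3(BJ)/def2-SVP to ωB97X-D/6-311+G(d,p)//B3LYP-D3(BJ)/def2-SVP lowers the barrier, counted from the reactant at its lowest located minimum, by 3.0 kcal/mol.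

B: Now the medium. What does a continuum solvent do to the barrier?

A: Acetonitrile comes first, and at B3LYP-D3(BJ)/def2-SVP, in electronic energy, a conductor-like polarizable continuum model of acetonitrile in place of the gas phase moves the barrier, counted from the reactant at its lowest located minimum, by 1.0 kcal/mol: the two values count as about the same. Next to it, at B3LYP-D3(BJ)/def2-SVP, in electronic energy, the SMD (solvation model based on density) continuum model of acetonitrile in place of the gas phase moves the barrier, counted from the reactant at its lowest located minimum, by 1.0 kcal/mol: the two values count as about the same.

A: Toluene comes then, and at B3LYP-D3(BJ)/def2-SVP, in electronic energy, a conductor-like polarizable continuum model of toluene in place of the gas phase moves the barrier, counted from the reactant at its lowest located minimum, by 0.6 kcal/mol: the two values count as about the same. Beside that, at B3LYP-D3(BJ)/def2-SVP, in electronic energy, the SMD (solvation model based on density) continuum model of toluene in place of the gas phase moves the barrier, counted from the reactant at its lowest located minimum, by 0.1 kcal/mol: the two values count as about the same.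

B: Where does the closure lead?

A: The step shows a -41.8 kcal/mol reaction energy in electronic energy between the minima at the two ends of the path at B3LYP-D3(BJ)/def2-SVP in the gas phase. It also shows a -50.9 kcal/mol reaction energy in electronic energy between the minima at the two ends of the path at ωB97M-V/def2-TZVP//B3LYP-D3(BJ)/def2-SVP in the gas phase.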